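Two bonds have to be made and one has to be broken in `C[C:4]#[CH:9].FC(F)(F)c1cccc([S:8][OH:1])c1>>C/[CH:4]=[CH:9]/[S@:8](c1cccc(C(F)(F)F)c1)=[O:1]`: C4-H1 and C9-S8 form, and O1-H1 breaks. As drawn, from left to right, this step is a syn addition of a sulfenic acid to an alkyne over five centres, giving the vinyl sulfoxide. The partners are the alkyne `[CH:9]#[C:4]C` and the sulfenic acid `[OH:1][S:8]c1cccc(C(F)(F)F)c1`, and the vinyl sulfoxide is `C/[CH:4]=[CH:9]/[S@@:8](=[O:1])c1cccc(C(F)(F)F)c1`. In the alkyne, C9 is the terminal carbon and keeps its own hydrogen, C4 bears the methyl group, and a triple bond joins C4 and C9. In the sulfenic acid, S8 carries the aryl ring on one side and O1 on the other, H1 is bonded to O1, and the ring bears a trifluoromethyl group meta to sulfur. The drawn product has the former H1 on C4 and S8 on C9, so each alkyne carbon gains one new partner, and a double bond joins C4 and C9. As drawn, the methyl group and S8 lie on opposite sides of that double bond. O1 stays on S8 as the sulfoxide oxygen, with O1-S8 going from a single to a double bond as drawn, and the aryl ring stays on S8 as well.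

Two conventions apply to what comes next. Bond orders are Wiberg bond orders in the IAO basis. The setting, unless another is named: electronic energy, B3LYP-D3(BJ)/def2-SVP, the gas phase, with a barrier measured from the complex of the two partners. The atoms to follow from the reactant end are H1, O1, C4, C9 and S8. Once 25% of the stretch of the path in which the bonds change lies behind, the electronic energy at B3LYP-D3(BJ)/def2-SVP in the gas phase has come to 18.0 kcal/mol above the complex of the two partners; C4-H1 measures 1.71 Å (bond order 0.14), C9-S8 measures 2.50 Å (0.18), O1-H1 measures 1.02 Å (0.71).

Where does the transition state lie on this path? The transition state is reached at 41% of the stretch of the path in which the bonds change. How far have the bonds come there? Judged by how far the bond changes have come at the transition state, 42% on average (under 40% early, over 60% late), the transition state is central; the per cent of the stretch says where it lies on the way, which is another measure. How high does the saddle point stand? The calculation gives a 22.5 kcal/mol barrier above the complex of the two partners, in electronic energy at B3LYP-D3(BJ)/def2-SVP in the gas phase. Beside it stands a 24.8 kcal/mol barrier above the complex of the two partners, in electronic energy at ωB97M-V/def2-TZVP//B3LYP-D3(BJ)/def2-SVP in the gas phase.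

Do O1-H1 and C4-H1 change together or one after the other? Along the path O1-H1 and C4-H1 change together, and O1-H1 and C4-H1 are about equally far along at the transition state. Where on the path do these two bonds change? O1-H1 is half changed at 42% of the stretch of the path in which the bonds change, and C4-H1 is half changed at 43% of that stretch. And C9-S8, the bond that joins the two partners? C9-S8 is half changed at 43% of that stretch. Along the path the bonds change in one stage.

Past the saddle point, C4, C9, S8 and H1 are again the atoms to read. Once 96% of the stretch of the path in which the bonds change lies behind, the electronic energy at B3LYP-D3(BJ)/def2-SVP in the gas phase has come to 4.2 kcal/mol below the complex of the two partners; C4-H1 measures 1.10 Å (bond order 0.86), C9-S8 measures 1.90 Å (0.81), O1-H1 measures 1.87 Å (0.06). The point at 96% of that stretch is not the path's end: its energy stands 7.6 kcal/mol above the minimum at the product end of the path. For the step, the calculation finds a reaction energy that comes to -11.8 kcal/mol between the minima at the two ends of the path, in electronic energy at B3LYP-D3(BJ)/def2-SVP in the gas phase. The def2-SVP basis is too small for the bonds of oxidised sulfur. With the geometries unchanged, a better level, ωB97M-V/def2-TZVP, gives this step a reaction energy of -19.8 kcal/mol.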